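Look at the step as drawn, `C[C:6](=[CH2:8])[N-:3][N+:1]#[C:7]c1ccoc1>>C[C:6]1=[N:3][N:1]=[C:7](c2ccoc2)[CH2:8]1`, and start with the bonds. Which bond has to be made? C7-C8 forms, joining the terminal methylene carbon of the vinyl group to the carbon that carries the furan ring. And which bonds have to give way? As drawn, none breaks outright. C6-C8 drops to a single bond, N3-C6 rises to a double bond, and C7-N1 drops to a double bond. The formal charges of the reactant are gone in the drawing on the right. What you get there is a neutral five-membered ring with a methyl group on one carbon and the furan ring on another.

The step drawn here, read from left to right, is a 1,5-electrocyclisation of an N-vinyl nitrile imine.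

Now to the calculation. The saddle point and the minima on both sides were optimised at B3LYP-D3(BJ)/def2-SVP, and every other level you meet here is a single point on those geometries. How high is the barrier to closing C7-C8? And how far does that number differ from level to level? For all that comes next, here the level is B3LYP-D3(BJ)/def2-SVP in the gas phase, energies are told in electronic energy and a barrier is measured from the reactant at its lowest located minimum, save where something else is named.

Start with the shifts. What does the dispersion term do? At B3LYP-D3(BJ)/def2-SVP, in electronic energy, the D3(BJ) dispersion term lowers the barrier, counted from the reactant at its lowest located minimum, by 1.6 kcal/mol. Now change the basis set alone: from B3LYP-D3(BJ)/def2-SVP to B3LYP-D3(BJ)/def2-TZVP//B3LYP-D3(BJ)/def2-SVP the barrier, counted from the reactant at its lowest located minimum, falls by 1.2 kcal/mol; both barriers are in electronic energy in the gas phase. Then take a different functional with a different basis set: from B3LYP-D3(BJ)/def2-SVP to M06-2X/6-31G(d)//B3LYP-D3(BJ)/def2-SVP the barrier, counted from the reactant at its lowest located minimum, moves by 0.7 kcal/mol: the two values count as about the same; both barriers are in electronic energy in the gas phase. And the remaining level? From B3LYP-D3(BJ)/def2-SVP to ωB97X-D/6-311+G(d,p)//B3LYP-D3(BJ)/def2-SVP the barrier, counted from the reactant at its lowest located minimum, falls by 1.9 kcal/mol; both barriers are in electronic energy in the gas phase.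

What are the barriers themselves? In the same order of levels, one set of structures, the saddle point and the minima on both sides as optimised at B3LYP-D3(BJ)/def2-SVP, gives a barrier in electronic energy above the reactant at its lowest located minimum in the gas phase of 16.3 kcal/mol at B3LYP-D3(BJ)/def2-SVP, 17.9 kcal/mol at B3LYP/def2-SVP, 15.1 kcal/mol at B3LYP-D3(BJ)/def2-TZVP, 15.6 kcal/mol at M06-2X/6-31G(d) and 14.4 kcal/mol at ωB97X-D/6-311+G(d,p).

Now look at the other end of the path, the product ring set against the reactant. What does each level give for it? The step comes out with a reaction energy of -40.7 kcal/mol in electronic energy between the reactant and the product, each at its lowest located minimum at B3LYP-D3(BJ)/def2-SVP in the gas phase. Next stands a reaction energy of -39.1 kcal/mol in electronic energy between the reactant and the product, each at its lowest located minimum at B3LYP/def2-SVP//B3LYP-D3(BJ)/def2-SVP in the gas phase. Then you have a reaction energy of -41.2 kcal/mol in electronic energy between the reactant and the product, each at its lowest located minimum at B3LYP-D3(BJ)/def2-TZVP//B3LYP-D3(BJ)/def2-SVP in the gas phase. The next entry is a reaction energy of -50.1 kcal/mol in electronic energy between the reactant and the product, each at its lowest located minimum at M06-2X/6-31G(d)//B3LYP-D3(BJ)/def2-SVP in the gas phase. The list closes with a reaction energy of -49.6 kcal/mol in electronic energy between the reactant and the product, each at its lowest located minimum at ωB97X-D/6-311+G(d,p)//B3LYP-D3(BJ)/def2-SVP in the gas phase.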